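Which bonds have to be made, and which undone, in `C[C:3]1=[CH:6]C[CH:1]=[CH:9]1.O=C[CH:4]=[CH2:2]>>C[C:3]1=[CH:9][C@@H:1]2C[C@H:6]1[C@H:4](C=O)[CH2:2]2`?

Two bonds have to be made, C6-C4 and C1-C2, and no bond has to break outright. As drawn, from left to right, this step is a Diels-Alder reaction.

On the left stands `C[C:3]1=[CH:6]C[CH:1]=[CH:9]1`, a cyclopentadiene with a methyl group. Its five-membered ring holds, in order, C3, C6, a methylene carbon, C1 and C9, with its double bonds at C6-C3 and C9-C1. Beside it stands `[CH2:2]=[CH:4]C=O`, an aldehyde whose carbon-carbon double bond is C4-C2. C4 carries the formyl group, and C2 is a methylene end.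

On the right stands `C[C:3]1=[CH:9][C@H:1]2[CH2:2][C@@H:4](C=O)[C@@H:6]1C2`, a bicyclic aldehyde with seven ring carbons. C6 and C1 are its bridgeheads, linked by three bridges: the methylene carbon, the pair C3 and C9, and the pair C4 and C2. C6-C3 drops to a single bond, C9-C1 drops to a single bond, and C4-C2 drops to a single bond. C3-C9 rises to a double bond. The methyl group stands on C3 and the formyl group on C4, and each of these two carbons is a neighbour of C6.

Reaction energies are differences between the separate, relaxed molecules of the two sides; one set of geometries, optimised at B3LYP-D3(BJ)/def2-SVP, serves both levels; the energies are electronic, in the gas phase. The reaction energy of this step is -27.6 kcal/mol at B3LYP-D3(BJ)/def2-SVP, -19.9 kcal/mol at B3LYP-D3(BJ)/def2-TZVP: a shift of +7.7 kcal/mol. Among the 4,069 steps counted for this class, the same change of level shifts the reaction energy by +7.6 kcal/mol in the median, by +5.0 kcal/mol to +8.9 kcal/mol in eight of ten; this step, one of those counted, lies inside that span. With a further step of this class in hand, the class's rule gives its reaction energy at B3LYP-D3(BJ)/def2-TZVP as the one at B3LYP-D3(BJ)/def2-SVP plus 7.6 kcal/mol, give or take 2.6 kcal/mol, as far as that span reaches from the median; the margin is on the shift between the two levels alone, not on how accurate either level is. This step by the rule: -27.6 kcal/mol plus 7.6 kcal/mol comes to -20.0 kcal/mol; the calculation at B3LYP-D3(BJ)/def2-TZVP has -19.9 kcal/mol, 0.1 kcal/mol away, inside the margin. With the geometries unchanged, a better level, ωB97M-V/def2-TZVP, gives this step a reaction energy of -29.5 kcal/mol.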